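The forecaster could see the drawn structures and the bonds that change; it could see no number of the calculation. The step as drawn is `C[C@@H:2]1[S:3][CH:1]=[C:9]1c1ccoc1>>C/[CH:2]=[C:9](\c1ccoc1)[CH:1]=[S:3]`. As drawn, from left to right, this step is a four-electron ring opening of a 2H-thiete. The four-membered ring holds S3, C2, C9 and C1, with the methyl group on C2 and the furyl ring on C9. Going from left to right, S3-C2 breaks, C9-C2 rises to a double bond, S3-C1 rises to a double bond and C1-C9 drops to a single bond.

What could be said of the barrier from these drawings alone? The forecaster reasoned that the carbon-sulfur bond was longer and weaker than the matching bond of the all-carbon parent. It argued that the lone pairs on sulfur could begin to conjugate into the developing pi system. That should put the barrier clearly below the one of the parent. The methyl group and the furyl ring were expected to lower it a step further.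

And where on the path should the transition state lie? The forecaster judged that the thioaldehyde would be no especially stable product, so the step should be roughly thermoneutral. The transition state should then sit near the middle of the path.

How far must the breaking bond stretch to get there? The forecaster assumed a resting length for the carbon-sulfur bond and a typical stretch for a pericyclic cleavage, and it inferred from these a length for S3-C2 at the transition state.

Each of these claims needs a number, and the height of the climb comes first. Unless something else is named, an energy here is an electronic energy at ωB97M-V/def2-TZVP on geometries from B3LYP-D3(BJ)/def2-SVP in the gas phase, and a barrier is counted from the minimum at the reactant end of the path. The calculation gives a barrier of 27.0 kcal/mol in electronic energy above the minimum at the reactant end of the path at ωB97M-V/def2-TZVP//B3LYP-D3(BJ)/def2-SVP in the gas phase. The blind forecast of 28.0 kcal/mol for the barrier in electronic energy above the minimum at the reactant end of the path at ωB97M-V/def2-TZVP//B3LYP-D3(BJ)/def2-SVP in the gas phase lies 1.0 kcal/mol over the calculated value and counts as a hit.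

How do the two ends of the path compare? Here the computed result is a reaction energy in electronic energy between the minima at the two ends of the path at ωB97M-V/def2-TZVP//B3LYP-D3(BJ)/def2-SVP in the gas phase that comes to 0.6 kcal/mol.

Next, what does the breaking bond measure? The optimised structures show an S3-C2 distance of 1.89 Å at the reactant end of the path and an S3-C2 distance of 2.47 Å at the transition state. The forecast of 2.30 Å for S3-C2 is 0.17 Å shorter than the calculated value.

A distance alone leaves open what has happened to the electrons, so what do charges and bond orders say? Bond orders are Wiberg bond orders in the IAO basis and charges are IAO charges, at B3LYP-D3(BJ)/def2-SVP. The computed path places S3 with a charge of 0.10 e at the reactant end of the path and then S3 with a charge of -0.07 e at the transition state. At the other end of the bond stands C2 with a charge of -0.13 e at the reactant end of the path, then C2 with a charge of -0.01 e at the transition state.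

How far have the bonds themselves come? The bond in question carries an S3-C2 bond order of 0.57. S3-C2 stands at 48% of its change in bond order. Beside it stand an S3-C1 bond order of 1.40, a C9-C2 bond order of 1.24 and a C1-C9 bond order of 1.50.

Does anything interrupt the change between the two ends? Along the path the bonds change in one stage. One question remains, the place of the saddle point on the path. The blind forecast that the transition state would be central holds: the transition state is central.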